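Look at the groups around the reacting atoms in this drawing: `COC(=O)[C:8]1=[CH:3][C@@H:6]2C[C@@H](C(=O)C(F)(F)F)[C@H:9]1[O:5][C:7]2=O>>COC(=O)[C:8]1=[CH:9][C@H](C(=O)C(F)(F)F)C[CH:6]=[CH:3]1.O=[C:7]=[O:5]`. As drawn, from left to right, this step is a retro-Diels-Alder loss of carbon dioxide from the bicyclic adduct of a 2-pyrone and an alkene.

C8 carries the methyl ester and stands in the one carbon-carbon double bond of the reactant, to C3, which bears a single hydrogen. C6 and C9 are the two bridgeheads, each with one hydrogen. C6 holds the lactone carbonyl carbon C7, and C9 holds the lactone oxygen O5. Three two-atom bridges link C6 and C9. One is made of C3 and C8, another of C7 and O5. The third has an unlabelled methylene carbon next to C6 and, next to C9, an unlabelled ring carbon with one hydrogen and the trifluoroacetyl group.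

The lactone bridge leaves in this step. Two bonds break: C6-C7 and C9-O5. O5-C7 rises to a double bond, and C7 already has its carbonyl oxygen, so this bridge becomes carbon dioxide. In the carbon ring, C3-C8 drops to a single bond, while C6-C3 and C8-C9 each rise to a double bond. The new product is a six-membered carbon ring with two double bonds joined through C3-C8. C3, C6 and C9 are now alkene carbons with one hydrogen each, and C8 is an alkene carbon bearing the ester.

The class here is one where one molecule passes through the saddle point; the barriers stand above the reactant at its lowest located minimum, and B3LYP-D3(BJ)/def2-SVP, gas phase, supplied energies, geometries and harmonic frequencies. Zero-point energy is what a molecule's vibrations keep at absolute zero; a barrier takes in its change from starting point to saddle point. The electronic barrier of this step, 32.5 kcal/mol, becomes 29.8 kcal/mol with zero-point energy: the correction amounts to -2.7 kcal/mol. Four in five corrections among 413 counted steps of this class fall between -2.7 kcal/mol and -2.4 kcal/mol; the median is -2.6 kcal/mol; the step told here lies at the lower end of that range. Once 2.6 kcal/mol was taken off, the electronic barrier came within the margin, 0.2 kcal/mol, of the barrier with zero-point energy in at least four of five counted steps; estimate a further step likewise. Tried on this step: 32.5 kcal/mol with 2.6 kcal/mol taken off comes to 29.9 kcal/mol; the calculation gives 29.8 kcal/mol: 0.1 kcal/mol off, inside the margin.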